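Every bond stays in place through this step, and the start and the end are drawn alike: `O=[C:3](NCc1ccco1)[CH:5]1[CH2:6][CH2:2][N:1]([CH2:4]c2ccccc2)[CH2:8][CH2:7]1`. Energies and coordinates were computed with OrbMol v2 (a neural network potential). What you see is a piperidine ring with an arm at each end. N1 and C5 stand opposite each other across the ring, with the C2-C6 edge along its flank and the C8-C7 edge along the other flank. N1 has carbon on all its bonds: C2 and C8 in the ring, and C4 outside it. That C4 is the methylene of a benzyl group, and it links N1 to a benzene ring. C5 carries a hydrogen and the amide carbonyl carbon C3. The amide nitrogen leads through a methylene to a furan ring, which it meets at the carbon beside the ring oxygen. The step is a piperidine ring moving out of its chair. The atoms that do the moving are C7-C8-N1-C2-C6-C5, the whole ring, and the benzyl and amide arms ride on its far ends.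

The drawing leaves several things open. Which way do the arms on N1 and C5 point at the start? Does that chair rank first in energy? What shape does the ring reach at the end of the step? How deep is the pucker along the way, and what happens to the geometry at N1? What does the passage cost?

The chair is the one in which C4 on N1 is equatorial and C3 on C5 is axial. Whether this chair is the lower of the two was not computed. From the chair the ring passes to a boat-like form. At the saddle point the total pucker of the ring comes to 0.58 Å; it is 0.58 Å in the chair and 0.73 Å in the boat-like form. Now look at N1, the atom that holds the benzyl arm. The angle sum at N1 is about 330° in the chair, 348° in the transition state and about 340° in the boat-like form. The potential was trained to match ωB97M-V/def2-TZVPD. Now for the energies along this path. The measure is gas-phase electronic energy, from the starting form. The ring passes through a saddle point 10.5 kcal/mol above the start. One initial conformer underlies the barrier. The step ends 5.9 kcal/mol above its start. The boat-like form sits behind a return barrier of 4.6 kcal/mol. The opposite chair lies beyond this step and was not calculated.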